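`CO[C:9]1=[C:5](O[Si](C)(C)C)[CH2:7][N:2]=[N:3][CH2:4]1`

Reading the drawing before anything else: a methoxy group sits on C9 and a trimethylsilyloxy group sits on C5, in `CO[C:9]1=[C:5](O[Si](C)(C)C)[CH2:7][N:2]=[N:3][CH2:4]1>>CO[C:9]([C:5](O[Si](C)(C)C)=[CH2:7])=[CH2:4].[N:2]#[N:3]`.

As drawn, from left to right, this step is a retro-Diels-Alder loss of dinitrogen from a 3,6-dihydropyridazine to a diene.

The reactant `CO[C:9]1=[C:5](O[Si](C)(C)C)[CH2:7][N:2]=[N:3][CH2:4]1` is one six-membered ring of four carbons and two nitrogens. Going round it: C9, C5, C7, N2, N3, C4, and back to C9. C5 and C9 are the two ends of the ring's carbon-carbon double bond, and each of them carries an oxygen substituent and no hydrogen. The silicon of the trimethylsilyloxy group bears three methyl groups and is tied to the ring only through its oxygen. C7 and C4 are ring methylene carbons with two hydrogens each. C7 stands next to C5, on the silyloxy side, and C4 stands next to C9, on the methoxy side. The ring is unsymmetrical as drawn, because the two oxygen substituents differ. N2 is bonded to C7, N3 is bonded to C4, and N2 and N3 share a double bond.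

Two bonds break: C7-N2 and C4-N3. That opens the ring and sets the nitrogen pair apart as a separate molecule, with N3-N2 now a triple bond. C7-C5 rises to a double bond, C9-C4 rises to a double bond, and C5-C9 drops to a single bond. All six changes sit on bonds already drawn in the ring. The new organic molecule `[CH2:4]=[C:9](OC)[C:5](=[CH2:7])O[Si](C)(C)C` is an open-chain diene with methylene ends at C7 and C4, the silyloxy group on C5 and the methoxy group on C9. Beside it stands dinitrogen, `N#N`.

In this class one molecule passes through the saddle point; level, geometries and harmonic frequencies: B3LYP-D3(BJ)/def2-SVP, gas phase; both barriers count from the reactant at its lowest located minimum.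

Zero-point energy is what a molecule's vibrations keep at absolute zero; a barrier takes in its change from starting point to saddle point.

The barrier goes from 10.3 kcal/mol in electronic energy to 8.5 kcal/mol with zero-point energy: by -1.8 kcal/mol.

Four in five of 337 counted reactions of the class show a correction from -2.0 kcal/mol to -1.6 kcal/mol, median -1.8 kcal/mol.

Taking 1.8 kcal/mol off the electronic barrier of each of these reactions gave the one with zero-point energy to within 0.2 kcal/mol in at least four cases in five: the margin to keep.

Here: 10.3 kcal/mol less 1.8 kcal/mol leaves 8.5 kcal/mol, against 8.5 kcal/mol computed: 0.0 kcal/mol apart, inside the margin.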